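Question: how far along its path does the saddle point of this step lie, and where does that place the step among the others of its class?

At the reactant end of the path, before any bond has started to change, stands `COC(=O)C1=C(OC(C)C)N(C)C(=O)C1=O`, a single molecule with no formal charges, built on a five-membered ring. With labels on the reacting atoms, the step as drawn is `COC(=O)[C:6]1=[C:8](OC(C)C)[N:4](C)[C:10](=[O:3])[C:1]1=[O:5]>>COC(=O)[C:6](/[C:8](OC(C)C)=[N:4]/C)=[C:1]=[O:5].[C-:10]#[O+:3]`. The step drawn here, read from left to right, is a loss of carbon monoxide from a pyrrole-2,3-dione to an imidoylketene.

Going round the ring of the reactant from C6, the atoms are C6, C8, N4, C10 and C1, and C1 is bonded back to C6. C6 and C8 share the double bond of the ring. C6 bears the methyl ester group, and C8 bears the isopropoxy group through its oxygen. N4 stands next to C8 and carries a methyl group, so it is bonded to three carbons. C10 is a carbonyl carbon with O3 and C1 is a carbonyl carbon with O5, and the bond C10-C1 joins these two carbonyl groups directly. C1 therefore has C10 on one side and the ester-bearing C6 on the other, while C10 has N4 on one side and C1 on the other.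

Two bonds break, N4-C10 and C10-C1, and no bond forms. These are the two ring bonds at C10, so C10 departs with O3 and one molecule becomes two. The small product is carbon monoxide, `[C-:10]#[O+:3]`, drawn with a negative formal charge on C10 and a positive one on O3. C10-O3 is drawn double in the reactant and triple in this product.

The other product is the open chain `C/[N:4]=[C:8](\OC(C)C)[C:6](=[C:1]=[O:5])C(=O)OC`, the imidoylketene. In the same step, C1-C6 rises to a double bond, C6-C8 drops to a single bond, and N4-C8 rises to a double bond. C6 still bears the methyl ester group, and C1 carries O5 as the oxygen of the ketene. C8 still bears the isopropoxy group, and N4 still carries its methyl group, now as the nitrogen of an imine unit at the end of the chain.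

A bond's progress is the share made of its change in Wiberg bond order from end to end of the path; the energies, electronic, in the gas phase, at B3LYP-D3(BJ)/def2-SVP, count from the minimum at the reactant end of the path. 46.6 kcal/mol is the barrier, +36.8 kcal/mol the reaction energy. The saddle point in numbers: N4-C10 2.11 Å (bond order 0.29) and C10-C1 2.26 Å (bond order 0.25). There the two breaking bonds have come 73% of their way on the mean; in its class, 227 steps computed alike, the median is 74% and eight of ten lie between 71% and 77%: this step lies inside that span. Halved at the median of their reaction energies, +38.0 kcal/mol, these steps show a median of 73% at the saddle points of the less uphill half and of 76% in the other half: in this class the bonds have come less far at the saddle points of the less uphill steps; this step is of the less uphill half. Beside two other classes computed alike, from the most downhill on, each with its median reaction energy and the median of how far the bonds have come at its saddle points: 63 steps of the kind a 1,3-dipolar cycloaddition of a nitrile imine to a nitrile: -79.2 kcal/mol, 17%; 227 steps of the kind a 1,3-dipolar cycloaddition of an azimine to an alkene: -29.2 kcal/mol, 38%; this step's own class, 227 steps: +38.0 kcal/mol, 74%. A next step of this step's class has 3 points to allow for around the class's median: eight of ten or more of its steps keep within that; less far the less uphill that next step is. This step's reaction energy is better taken from ωB97M-V/def2-TZVP, which on the same geometries gives +27.5 kcal/mol. At ωB97M-V/def2-TZVP the median reaction energy for this step's class would be about +29 kcal/mol in place of +38.0 kcal/mol.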